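Look at the two molecules before anything else. The diene `C/[CH:3]=[CH:8]/[CH:7]=[CH:5]/C` carries a methyl group on each of its end carbons, C3 and C5, with C8 and C7 between them. Its partner `C=C[CH:4]=[O:1]` is an aldehyde: C4 is doubly bonded to O1 and bears a vinyl group. Which bonds must change to reach `C=C[C@@H:4]1[O:1][C@@H:5](C)[CH:7]=[CH:8][C@H:3]1C`? C3-C4 forms and C5-O1 forms. C3-C8 and C7-C5 each drop to a single bond, C4-O1 drops to a single bond as well, and C8-C7 rises to a double bond. The product ring counts six members, oxygen among them. The saddle point has the exo shape.

What would you expect from the drawings alone? The forecaster reasoned that a carbonyl group should be a reluctant two-atom partner, because its pi bond was thought to be strong. It thought the vinyl group would help somewhat, and that the methyl groups would both help and hinder. For the reaction energy the forecaster argued that giving up the carbonyl pi bond and some conjugation should leave the release short of an all-carbon case.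

Now you need a convention: unless something else is named, an energy here is an electronic energy at ωB97M-V/def2-TZVP on geometries from B3LYP-D3(BJ)/def2-SVP in the gas phase, and a barrier is counted from the separated molecules. For this saddle point the calculation finds a barrier in electronic energy above the separated molecules at ωB97M-V/def2-TZVP//B3LYP-D3(BJ)/def2-SVP in the gas phase that comes to 25.4 kcal/mol. On the height of the climb: the blind forecast of 27.0 kcal/mol for the barrier in electronic energy above the separated molecules at ωB97M-V/def2-TZVP//B3LYP-D3(BJ)/def2-SVP in the gas phase was 1.6 kcal/mol too high, which counts as a hit. Across the whole step you get a reaction energy of -22.9 kcal/mol in electronic energy between the separate, relaxed molecules of the two sides at ωB97M-V/def2-TZVP//B3LYP-D3(BJ)/def2-SVP in the gas phase. The blind forecast of -19.0 kcal/mol for the reaction energy in electronic energy between the separate, relaxed molecules of the two sides at ωB97M-V/def2-TZVP//B3LYP-D3(BJ)/def2-SVP in the gas phase was 3.9 kcal/mol too high.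

What happens as you change the kind of energy? Start with the vibrations at rest: going from electronic energy to electronic energy with zero-point energy at B3LYP-D3(BJ)/def2-SVP in the gas phase raises the barrier, counted from the separated molecules, by 2.0 kcal/mol. Next the thermal part: going from electronic energy to enthalpy at B3LYP-D3(BJ)/def2-SVP in the gas phase moves the barrier, counted from the separated molecules, by 0.9 kcal/mol, which counts as about the same. With the free energy, going from electronic energy to free energy (harmonic, 1 atm) at B3LYP-D3(BJ)/def2-SVP in the gas phase raises the barrier, counted from the separated molecules, by 14.7 kcal/mol. What is the treatment of low modes after Grimme? Each vibration's entropy is placed between that of a harmonic oscillator and that of a free rotor, closer to the rotor the softer the vibration, while zero-point energy and enthalpy stay harmonic. Treated that way, the same saddle point has a barrier in free energy (low modes after Grimme, 1 atm) above the separated molecules at ωB97M-V/def2-TZVP//B3LYP-D3(BJ)/def2-SVP in the gas phase that comes to 40.5 kcal/mol. Change the standard state and you read a barrier in free energy (low modes after Grimme, 1 M) above the separated molecules at ωB97M-V/def2-TZVP//B3LYP-D3(BJ)/def2-SVP in the gas phase that comes to 38.6 kcal/mol.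

One question is left: from where do you count? The two partners can form a complex, and from that zero the computed value is a barrier in electronic energy above the complex of the two partners at ωB97M-V/def2-TZVP//B3LYP-D3(BJ)/def2-SVP in the gas phase that comes to 26.6 kcal/mol.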